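The azide `[N-:2]=[N+:4]=[N:8]c1ccc(Cl)cc1` bears a para-chlorophenyl group on N8. Its chain of three nitrogen atoms runs from N8 through N4, drawn with a formal positive charge, to the terminal N2, drawn with a formal negative charge and carrying no substituent. The alkyne `C[C:6]#[C:3]C(F)(F)F` has a methyl group on C6 and a trifluoromethyl group on C3, and its two ends differ. Azide and alkyne can meet in two orientations, and each closes a five-membered ring of three nitrogen and two carbon atoms. Path 2 is drawn as `Clc1ccc([N:8]=[N+:4]=[N-:2])cc1.C[C:6]#[C:3]C(F)(F)F>>C[c:6]1[n:2][n:4][n:8](-c2ccc(Cl)cc2)[c:3]1C(F)(F)F`: N8-C3 and N2-C6 form, and the trifluoromethyl group ends up on the ring carbon bonded to the aryl-bearing nitrogen. Path 1 is drawn as `Clc1ccc([N:8]=[N+:4]=[N-:2])cc1.C[C:6]#[C:3]C(F)(F)F>>C[c:6]1[n:8](-c2ccc(Cl)cc2)[n:4][n:2][c:3]1C(F)(F)F`: N8-C6 and N2-C3 form, and the methyl group takes that ring position, with the trifluoromethyl group on the carbon bonded to N2. In both products the ring holds N8, N4 and N2 as a chain, closed by C3 and C6. The pairing of the two nitrogen ends with the two alkyne carbons is what differs.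

From these structures alone, the forecaster reasoned that the trifluoromethyl group would withdraw electron density from C3. The forecaster mistakenly took the filled orbital of the azide to be largest at N2, when it is in fact larger at the substituted nitrogen N8, and expected that this orbital would meet the empty orbital of the electron-poor alkyne. From that mistaken premise it reasoned that N2 would attack the remote carbon C6. Negative character building up on C3 should then be tolerable next to the trifluoromethyl group. The methyl group on C6 was thought to dampen this polarization and leave its direction unchanged, though the dampening is probably a mistake, since a donor on C6 should reinforce the polarization. On the same premise about the azide, the forecaster reasoned that N2 would bond to C6 and N8 to C3 in the electronically preferred alignment. Against this, the forecaster argued that the trifluoromethyl group next to the aryl ring on path 2 would carry a penalty. It judged that this penalty would be smaller than the electronic gain. The forecaster expected that path 2 would have the lower barrier.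

The level is ωB97M-V/def2-TZVP//B3LYP-D3(BJ)/def2-SVP in the gas phase, the energies are given in electronic energy and a barrier is counted from the separated molecules, unless something else is named. For the two barriers, the blind forecast that path 2 would have the lower barrier does not hold: the barrier in electronic energy above the separated molecules at ωB97M-V/def2-TZVP//B3LYP-D3(BJ)/def2-SVP in the gas phase on path 1, 18.6 kcal/mol, and that on path 2, 18.6 kcal/mol, are about the same.

By bond order is meant the Wiberg bond order in the IAO basis, at B3LYP-D3(BJ)/def2-SVP. The next question is how far the new bonds have come at each saddle point. Taking the path drawn with C3 bonded to N8, N8-C3 has made 21% of its change in bond order at the transition state of path 2, and N2-C6 has made 23% of its change in bond order. N2-C6 and N8-C3 are about equally far along at the transition state of path 2. For the opposite pairing, N8-C6 has made 20% of its change in bond order at the transition state of path 1, and N2-C3 has made 23% of its change in bond order. At the transition state of path 1, N2-C3 and N8-C6 are about equally far along.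

The heights of the two saddle points come next: the barrier in electronic energy above the separated molecules at ωB97M-V/def2-TZVP//B3LYP-D3(BJ)/def2-SVP in the gas phase of path 2 and that of path 1 lie 0.0 kcal/mol apart, which counts as about the same. Path 2 and path 1 lie too close to name a winner. Placed side by side, the two paths are about the same in the mean share of their change in bond order that the two forming bonds have made and the synchronicity, all at the transition state. The transition state is early in both paths.

The two rings differ in which carbon is bonded to N8, C3 on path 2 and C6 on path 1. For the products, the reaction energy in electronic energy between the separate, relaxed molecules of the two sides at ωB97M-V/def2-TZVP//B3LYP-D3(BJ)/def2-SVP in the gas phase on path 1, -73.1 kcal/mol, is lower than that on path 2, -70.6 kcal/mol. A second pair of barriers comes from the level of the geometries: the barrier in electronic energy above the separated molecules at B3LYP-D3(BJ)/def2-SVP in the gas phase on path 2, 12.2 kcal/mol, is lower than that on path 1, 13.4 kcal/mol.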